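`C[C:5]1=[C:7](Oc2ccccc2)[CH2:8]O[CH2:3]1>>C[c:5]1[c:7](Oc2ccccc2)[cH:8]o[cH:3]1.[H][H]`

`C[C:5]1=[C:7](c2ccc(Cl)cc2)[CH2:8]O[CH2:3]1>>C[c:5]1[c:7](-c2ccc(Cl)cc2)[cH:8]o[cH:3]1.[H][H]`

Taken from left to right as drawn, the one reaction is a loss of dihydrogen from a five-membered ring (a 1,4-elimination across the ring) and so is the other.

The phenoxy member and the 4-chlorophenyl member share one ring skeleton: five atoms, namely the ring oxygen, C3 and C8 on either side of it, and C5 and C7 joined by a double bond, with a methyl group on C5. The left-hand side of each reaction is that single ring compound, with C3 and C8 as saturated carbons. The right-hand side is two molecules: a furan ring and dihydrogen. Reading across the drawing, H8-H3 is the new bond, while H8-C8 and C3-H3 are gone. Within the ring, C8-C7 rises to a double bond, C5-C3 rises to a double bond and C7-C5 drops to a single bond. The one group that changes stands on C7, on both sides of the arrow. In the phenoxy member it is a phenoxy group, attached through its oxygen. In the 4-chlorophenyl member it is a 4-chlorophenyl group, attached through a ring carbon, with the chlorine opposite that point of attachment. C7 is itself an atom of two ring bonds that change order, and it stands next to C8, the carbon bearing H8. C3, the carbon bearing H3, is two bonds away through C5.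

Either member's reaction energy is a difference between the separate, relaxed molecules of the two sides: right-hand side less left-hand side; what is compared throughout is the electronic reaction energy in the gas phase; lower means more negative or less positive, and a lower member is named only where the two differ by more than 1.0 kcal/mol; the four numbers rest on the structures optimised at B3LYP-D3(BJ)/def2-SVP.

The phenoxy member has a reaction energy of 16.3 kcal/mol at M06-2X/def2-TZVP, the 4-chlorophenyl member one of 15.0 kcal/mol; the 4-chlorophenyl member's reaction energy is the lower of the two, by 1.3 kcal/mol.

At ωB97M-V/def2-TZVP the phenoxy member shows a reaction energy of 17.0 kcal/mol, the 4-chlorophenyl member one of 15.7 kcal/mol: a difference of 1.3 kcal/mol, and the 4-chlorophenyl member lies lower.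

The difference, the 4-chlorophenyl member's reaction energy less the phenoxy member's, is itself a reaction energy: that of a formal exchange, the 4-chlorophenyl member's reaction run forwards and the phenoxy member's run backwards.

Putting ωB97M-V/def2-TZVP in place of M06-2X/def2-TZVP shifts the phenoxy member's reaction energy by +0.7 kcal/mol and the 4-chlorophenyl member's by +0.7 kcal/mol: the difference stays at -1.3 kcal/mol, the same to the tenth.

From 178 reactions of this class 213 pairs were formed and counted: a pair's difference changes by a median of 0.1 kcal/mol, against 1.3 kcal/mol for a reaction energy alone, both as sizes; in eight pairs out of ten the change is 0.2 kcal/mol or less; a lower member can be named at M06-2X/def2-TZVP in 90 pairs: at ωB97M-V/def2-TZVP the same member is lower in 87, the other in none, and the call is too close in 3; this pair is part of that count.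

Looking ahead to the next pair of this class, no correction is applied: the difference at M06-2X/def2-TZVP is taken over at ωB97M-V/def2-TZVP, and eight times out of ten that misses by 0.2 kcal/mol or less; of the 90 ranked pairs the ranking survives in 87; the 0.1 kcal/mol of a difference compares with 1.3 kcal/mol for a reaction energy on its own: at least double; agreement between the two settings is counted; the accuracy of either level is a separate matter.

The rule holds exactly here: the difference is the same to the tenth at both settings; the ranking is the same both times: the 4-chlorophenyl member lies lower at M06-2X/def2-TZVP and at ωB97M-V/def2-TZVP.

How often such an estimate holds was counted on some computed cases of the class; for further cases it may hold less often.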